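Two methylene groups flank the sulfur of the ring, and nothing else is attached to that sulfur. On the other molecule, a carbonyl carbon carries a methyl group and a peroxide chain that ends in a hydrogen. The step as drawn is `C1CC[S:1]C1.C[C:9](=[O:7])[O:3][OH:8]>>C1CC[S:1](=[O:8])C1.C[C:9]([OH:7])=[O:3]`. As drawn, from left to right, this step is an oxidation of a sulfide or thiophene at sulfur by a peracid.

The sulfide, `C1CC[S:1]C1`, is a saturated ring of five atoms: four carbons and one sulfur. The ring holds no double bond and no second heteroatom. Its sulfur is S1, with one bond to each of the two ring carbons beside it. The peracid, `C[C:9](=[O:7])[O:3][OH:8]`, is peracetic acid. Read along it from the methyl group: C9 bears the methyl carbon, a double bond to O7 and a single bond to O3; O3 is bonded to O8, and O8 is bonded to H8. O8 is therefore the outer oxygen of the peroxide chain, and O7 is the carbonyl oxygen.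

Two bonds form and two break in this step. S1-O8 forms. O8-O3 breaks, and O8-H8 breaks as well. H8-O7 forms, so the hydrogen ends up on the former carbonyl oxygen, and O3 carries no hydrogen. O3-C9 rises to a double bond, and C9-O7 drops to a single bond. What comes out is the sulfoxide `[O:8]=[S:1]1CCCC1`, with its ring intact and O8 on sulfur, and acetic acid, `CC(=O)O`.

Geometries from B3LYP-D3(BJ)/def2-SVP; on them electronic energies in the gas phase, barriers from the separated molecules. At M06-2X/def2-TZVP this step's barrier is 17.4 kcal/mol, at ωB97M-V/def2-TZVP 14.4 kcal/mol: a move by -3.0 kcal/mol. For that change the class's median is -3.1 kcal/mol over 68 steps computed alike; eight of ten lie between -3.6 kcal/mol and -2.9 kcal/mol; this step lies inside that span. In eight of ten or more of these steps the class's median, added to the barrier at M06-2X/def2-TZVP, gave the barrier at ωB97M-V/def2-TZVP to within 0.5 kcal/mol: on a next step of the class computed alike allow for that much. For this step the sum is 14.3 kcal/mol and the barrier at ωB97M-V/def2-TZVP 14.4 kcal/mol: 0.1 kcal/mol apart, within the allowance; with nothing added the two barriers lie 3.0 kcal/mol apart; this step is itself among the 68 steps counted.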